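How high is the barrier when this azide adds to this cyclopentene, and how much does that number depend on the level of theory?

Let us begin with the drawing, and take our time over it. The step as drawn is `C=C[N:6]=[N+:8]=[N-:1].C1C[CH:2]=[C:3](C2OCCO2)C1>>C=C[N:6]1[N:8]=[N:1][C@H:2]2CCC[C@@:3]12C1OCCO1`. On the azide, N6 carries a vinyl group, N8 stands in the middle with the formal positive charge, and N1 sits at the end with the formal negative charge. On the other partner, C2 and C3 are the two carbons of the double bond in a five-membered ring. C3 carries a second five-membered ring, one that holds two oxygen atoms, while C2 carries a hydrogen atom. As drawn, from left to right, this step is a 1,3-dipolar cycloaddition of an azide to an alkene.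

Two bonds form, N6-C3 and N1-C2. C3-C2 drops to a single bond, and so does N6-N8. The saddle point and the minima on both sides were optimised at B3LYP-D3(BJ)/def2-SVP in the gas phase. At the saddle point the reacting atoms N6, N8, N1, C2 and C3 form a ring of five atoms. Every other level here is a single point on those structures.

Two questions are open. How high does the saddle point lie above the separated molecules? And how far does that number differ from one level to another?

Energies are given in electronic energy at B3LYP-D3(BJ)/def2-SVP in the gas phase and a barrier is counted from the separated molecules, unless something else is named. The optimised structures give a barrier that comes to 8.8 kcal/mol above the separated molecules, in electronic energy at B3LYP-D3(BJ)/def2-SVP in the gas phase. Start with the single point that changes the basis set alone, which yields a barrier that comes to 8.0 kcal/mol above the separated molecules, in electronic energy at B3LYP-D3(BJ)/6-31G(d)//B3LYP-D3(BJ)/def2-SVP in the gas phase. The next single point, with another functional and another basis set, brings a barrier that comes to 18.7 kcal/mol above the separated molecules, in electronic energy at M06-2X/def2-TZVP//B3LYP-D3(BJ)/def2-SVP in the gas phase. The remaining one in the series has a barrier that comes to 15.2 kcal/mol above the separated molecules, in electronic energy at ωB97X-D/6-311+G(d,p)//B3LYP-D3(BJ)/def2-SVP in the gas phase.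

Now look at the two ends of the path. How far apart do the two sides of the equation lie? The calculation starts from a reaction energy that comes to -35.7 kcal/mol between the separate, relaxed molecules of the two sides, in electronic energy at B3LYP-D3(BJ)/def2-SVP in the gas phase. The single point with the changed basis set has a reaction energy that comes to -36.3 kcal/mol between the separate, relaxed molecules of the two sides, in electronic energy at B3LYP-D3(BJ)/6-31G(d)//B3LYP-D3(BJ)/def2-SVP in the gas phase. Then comes a reaction energy that comes to -34.0 kcal/mol between the separate, relaxed molecules of the two sides, in electronic energy at M06-2X/def2-TZVP//B3LYP-D3(BJ)/def2-SVP in the gas phase. The series closes with a reaction energy that comes to -38.1 kcal/mol between the separate, relaxed molecules of the two sides, in electronic energy at ωB97X-D/6-311+G(d,p)//B3LYP-D3(BJ)/def2-SVP in the gas phase.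

Back to the barrier, then, with each single point set beside the level of the geometry, in the same order as before. From B3LYP-D3(BJ)/def2-SVP to B3LYP-D3(BJ)/6-31G(d)//B3LYP-D3(BJ)/def2-SVP the barrier, counted from the separated molecules, moves by 0.8 kcal/mol: the two values count as about the same; both barriers are in electronic energy in the gas phase. Next, from B3LYP-D3(BJ)/def2-SVP to M06-2X/def2-TZVP//B3LYP-D3(BJ)/def2-SVP the barrier, counted from the separated molecules, rises by 9.9 kcal/mol; both barriers are in electronic energy in the gas phase. And for the remaining level, from B3LYP-D3(BJ)/def2-SVP to ωB97X-D/6-311+G(d,p)//B3LYP-D3(BJ)/def2-SVP the barrier, counted from the separated molecules, rises by 6.4 kcal/mol; both barriers are in electronic energy in the gas phase.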